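When the substrate and the furan meet, which new carbon-carbon bond is the shorter at the transition state?

Note to self, the reaction as drawn: `c1(ccc2c(c1F)CCNC2)N1C([C@@H](NS(/[CH:5]=[CH:6]/c2ccc(s2)Cl)(=O)=O)CC1)=O.o1[cH:8][cH:1][cH:4][cH:7]1>>[C@@H]1(CCN(c2ccc3CNCCc3c2F)C1=O)NS(=O)([C@@H:5]1[C@H:8]2[CH:1]=[CH:4][C@H:7](O2)[C@H:6]1c1ccc(Cl)s1)=O`

Read left to right, the step is a Diels-Alder reaction.

Read the labels with care. In the substrate, C5 and C6 are the alkene carbons, each with one hydrogen. C5 carries the sulfonyl group and C6 the chlorothiophene ring, and these two groups stand trans across the double bond as drawn. The sulfonyl sulfur is joined to a nitrogen with one hydrogen, and that nitrogen sits on the five-membered lactam ring. The fluorinated bicyclic part hangs off the lactam nitrogen, several atoms from C5. In the furan, C7 and C8 are the carbons bonded to the ring oxygen, and C4 and C1 lie between them.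

Now the bonds. C6-C7 and C5-C8 form, and in the product the ring oxygen bridges C7 and C8. C5-C6 becomes single. C7-C4 and C1-C8 each drop to a single bond, and C4-C1 becomes double.

Open questions: do the new bonds have the same length at the transition state? How far has each bond changed there? Which partner gives up electrons? What is the barrier, and where does the step stop? Both geometries and energies were computed with OrbMol v2, which is a neural network potential. The potential was fitted to ωB97M-V with def2-TZVPD. A small network taught on related steps at the potential's target DFT level corrected both geometries and energies.

Back to the opening question. C5-C8 in the transition structure, 2.09 Å, is shorter than C6-C7, 2.15 Å.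

How far has each bond changed? For the next lines, GFN2-xTB yielded both the charges and the Wiberg bond orders. The new bonds stand at a bond order of 0.39 for C5-C8 at the saddle and a bond order of 0.32 for C6-C7. The alkene bond shows a bond order of 1.43 for C5-C6. Around the furan ring the calculation gives a bond order of 1.31 for C7-C4, a bond order of 1.29 for C1-C8 and a bond order of 1.55 for C4-C1.

Which partner gives electrons? The furan has given up electron density at the transition state, and the substrate has taken up electron density at the transition state.

Now the energies. For these, counting starts at the complex of the two partners, in gas-phase electronic energy.

How high does the barrier lie? The computation finds an activation barrier of 24.9 kcal/mol. The barrier counts from one arrangement and conformer of the partners, and a lower one is not ruled out.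

And where does the step stop? The product side comes with a reaction energy of -6.4 kcal/mol, from start to end of the path. The sulfonyl group on the alkene lies away from the diene (exo), and the other approach is not told here.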